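`[CH:3]#[CH:4].C1CCC([S:8][OH:1])C1`

The sulfur atom S8 carries the cyclopentane ring and the oxygen O1, and O1 carries the hydrogen H1. In the other partner, C3 and C4 are joined by a triple bond, and each carries one hydrogen and no other group.

The reaction as drawn is `[CH:3]#[CH:4].C1CCC([S:8][OH:1])C1>>C1CCC([S@@:8]([CH:4]=[CH2:3])=[O:1])C1`.

What must change can be read off both sides of the arrow. C3-H1 forms, C4-S8 forms and O1-H1 breaks. C3-C4 is triple on the left and double on the right. On the product side, S8 carries the ring, C4 and a doubly bound O1, and the former H1 stands on C3.

The step drawn here, read from left to right, is a syn addition of a sulfenic acid to an alkyne over five centres, giving the vinyl sulfoxide.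

How high is the saddle point of this step? From which starting point is that height counted, and what does a change of level do to the number?

The height comes first. Energies are given in electronic energy at ωB97M-V/def2-TZVP//B3LYP-D3(BJ)/def2-SVP in the gas phase and a barrier is counted from the separated molecules, unless something else is named. For this saddle point, the calculation finds a barrier of 13.1 kcal/mol in electronic energy above the separated molecules at ωB97M-V/def2-TZVP//B3LYP-D3(BJ)/def2-SVP in the gas phase.

What happens when the count starts at the other end of the approach? The two partners can form a complex, and that minimum is a starting point of its own. From this zero, the step has a barrier of 18.1 kcal/mol in electronic energy above the complex of the two partners at ωB97M-V/def2-TZVP//B3LYP-D3(BJ)/def2-SVP in the gas phase.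

How far apart do the two zeros lie at the level that gave the geometries? Counted from the complex of the two partners the barrier in electronic energy at B3LYP-D3(BJ)/def2-SVP in the gas phase is 7.0 kcal/mol higher than counted from the separated molecules. The depth of the complex is no sharp number here: in a double-zeta basis close partners borrow each other's basis functions, and that lowers both the complex and the transition state by a few kcal/mol against the separated molecules.

What does the choice of level do when the structures stay as they are? Keeping the structures of the saddle point and of the minima on both sides as B3LYP-D3(BJ)/def2-SVP gave them, the barrier in electronic energy above the separated molecules in the gas phase is 7.3 kcal/mol at B3LYP-D3(BJ)/def2-SVP, 15.9 kcal/mol at M06-2X/6-311+G(d,p), 12.5 kcal/mol at M06-2X/6-31G(d), 12.5 kcal/mol at ωB97X-D/def2-TZVP and 13.1 kcal/mol at ωB97M-V/def2-TZVP.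

How large is each shift against the level of the geometries? Taking the levels one at a time, in electronic energy in the gas phase, the change from B3LYP-D3(BJ)/def2-SVP to M06-2X/6-311+G(d,p)//B3LYP-D3(BJ)/def2-SVP raises the barrier, counted from the separated molecules, by 8.6 kcal/mol. Next, in electronic energy in the gas phase, the change from B3LYP-D3(BJ)/def2-SVP to M06-2X/6-31G(d)//B3LYP-D3(BJ)/def2-SVP raises the barrier, counted from the separated molecules, by 5.2 kcal/mol. Then, in electronic energy in the gas phase, the change from B3LYP-D3(BJ)/def2-SVP to ωB97X-D/def2-TZVP//B3LYP-D3(BJ)/def2-SVP raises the barrier, counted from the separated molecules, by 5.2 kcal/mol.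

Where does the step lead once the vinyl sulfoxide has formed?

The step has a -27.4 kcal/mol reaction energy in electronic energy between the minima at the two ends of the path at ωB97M-V/def2-TZVP//B3LYP-D3(BJ)/def2-SVP in the gas phase.

The same path shows a -21.8 kcal/mol reaction energy in electronic energy between the minima at the two ends of the path at B3LYP-D3(BJ)/def2-SVP in the gas phase.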